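Start with what sits at the reacting atoms in the drawing: `C1CCC[C:7](=[O+:1][O-:5])CC1.[OH2:8]>>C1CCC[C:7]([O:1][OH:5])([OH:8])CC1`. On the left, C7 is a ring carbon with a double bond to O1; O1 carries a formal positive charge and the terminal oxygen O5 a formal negative one. As drawn, from left to right, this step is an addition of the O-H bond of a single water or alcohol molecule across a carbonyl oxide, computed in the gas phase.

The carbocycle `[O-:5][O+:1]=[C:7]1CCCCCC1` is seven-membered and has a single two-oxygen chain outside the ring. Its partner `[OH2:8]` is water, with O8 bonded to H8. The left side holds two molecules. The right side holds one, `[OH:5][O:1][C:7]1([OH:8])CCCCCC1`, which is neutral, with no formal charges on O1 or O5.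

Two bonds are new on the product side: C7-O8 and O5-H8. The bond O8-H8 is gone. The two atoms of that lost bond now stand at opposite ends of the reacting unit: O8 on the carbon as a hydroxy group, H8 on the terminal oxygen. The bond C7-O1 drops to a single bond. C7 thereby has four bonded neighbours on the right against three on the left, and O1 and O5 form a hydroperoxy group, attached through O1 to the carbon that also bears the hydroxy group.

A reaction energy here is the product side's energy less the reactant side's, taken between the separate, relaxed molecules of the two sides; energies, geometries and harmonic frequencies alike come from B3LYP-D3(BJ)/def2-SVP, gas phase; throughout this class two molecules become one; 298.15 K, every species an ideal gas at 1 atm. This step's reaction energy: -41.4 kcal/mol in electronic energy, -26.5 kcal/mol in free energy; the correction is +14.9 kcal/mol. +11.6 kcal/mol is the entropy term by itself: two freely moving molecules have become one, which trades translation and rotation for vibration; beside the entropy term stands +3.3 kcal/mol of zero-point energy and thermal enthalpy. Taking every class together, over 22,021 computed steps in which two molecules become one, none larger than 28 non-hydrogen atoms, +18.1 kcal/mol is the median correction, and from +16.1 kcal/mol to +19.7 kcal/mol lie four in five; without a class to go by, the estimate is the electronic reaction energy plus 18.1 kcal/mol, give or take 2.0 kcal/mol. That margin comes from the classes counted, most of them cycloadditions, and does not hold for every class: many steps that join two molecules add only about 15 kcal/mol. Set apart as this class, 95 counted steps show a median correction of +15.4 kcal/mol, with +13.6 kcal/mol to +16.6 kcal/mol for four in five; this step's own correction lies inside that range. The reaction energy in free energy of a further step of this class is estimated by its electronic reaction energy plus 15.4 kcal/mol, the margin being 1.8 kcal/mol, that range's farthest reach from its median; the margins told here describe the correction's spread, not the reaction energy's accuracy. The coarser rule, worked on this step, gives -23.3 kcal/mol where the calculation has -26.5 kcal/mol: 3.2 kcal/mol apart, outside the coarser rule's margin of 2.0 kcal/mol. With the class known, -41.4 kcal/mol plus 15.4 kcal/mol comes to -26.0 kcal/mol, which leaves 0.5 kcal/mol to the computed -26.5 kcal/mol, inside the class's margin of 1.8 kcal/mol; here the class's rule comes nearer.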